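Which bonds form and break here, you ask? Take the step as drawn, from a ruthenium hydride and a ketone to an alcohol on the same metal frame:

`COc1cccc([C@H]2C[C:2](=[O:6])c3ccccc3N2)c1.[RuH:3]<-1<-2<-3<-4<-5<-6(<-[cH]7[c]6([cH]5[c]2(C)[cH]3[c]47C)C)[N](CC[NH2:5]1)S(=O)(c1ccc(C)cc1)=O>>COc1cccc([C@H]2C[C@@H:2]([OH:6])c3ccccc3N2)c1.[Ru:3]<-1<-2<-3<-4<-56([NH:5]CC[N]6S(c6ccc(C)cc6)(=O)=O)<-[c]6([cH]5[c]1(C)[cH]2[c]3([cH]46)C)C`

As drawn, C2-H3 and O6-H5 form, and Ru3-H3 and N5-H5 break. The step is a transfer of two hydrogens, one from ruthenium and one from nitrogen, to a carbonyl group. On the drawing, Ru3 carries H3, N5 carries H5, and the acceptor is the ketone C2-O6. OrbMol v2 (a neural network potential) supplied both geometries and energies. To read the metal, begin with the symbols: arrows in the drawing mark ligand atoms that lend electrons to the metal, and neighbouring carbons with arrows are held side-on as one unit. The ligands on Ru3 at the start include mesitylene and a tosylated ethylenediamine. The ketone sits in a ring fused to a benzene ring, with a ring nitrogen and a methoxyphenyl group on the far side. Those groups stay as they are, while C2 gains a stereo mark and O6 becomes a hydroxyl oxygen.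

The drawing leaves some questions. How do the partners sit against each other? The aromatic ring on C2 faces the ring ligand of Ru3, and the opposite arrangement was not computed. Do they drift apart along the way? At the start and at the end the two drawn molecules make up a single complex. Does the path pause between the hydrogen moves? The path runs through to the alcohol, and it is less sure that no ion pair, with the hydride alone moved, lies on the way behind a saddle point of its own.

Now the shape. Bond lengths at the start and the end are left out, as too few were checked. How far along are the hydrogens at the top of the path? The hydride still bridges metal and carbon at the saddle point, nearer to carbon, while the proton is on the move. Ru3-H3 is 2.01 Å in the transition state, and at the transition state C2-H3 reads 1.24 Å. N5-H5 measures 1.10 Å at the saddle, and O6-H5 stands at 1.47 Å at the transition state. The angle Ru3-H3-C2 measures 146° in the transition state, and the angle N5-H5-O6 measures 164° in the transition structure. At the transition state O6-C2 comes to 1.32 Å, and at the saddle point Ru3-N5 reads 2.11 Å.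

Last, the energies. OrbMol v2 imitates ωB97M-V/def2-TZVPD; a small network trained at this level on similar steps corrected its electronic energies. The electronic energies include no zero-point energy, and a hydrogen moves in this step. The zero is the starting form, with gas-phase electronic energy. The forward step has a 21.9 kcal/mol barrier. The start is one located arrangement of the partners, in one conformer, which need not be the lowest. The second minimum sits 10.3 kcal/mol above the first, and a return barrier of 11.6 kcal/mol completes the profile.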